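The forecaster had before it only the drawn structures, the list of bonds that change, and the level and medium of the calculation; no energy, no length and no bond order of the computed path was available to it. The reactant is `C=C=CNC(N)=O`, labelled `N[C:6](N[CH:3]=[C:5]=[CH2:8])=[O:7]`: a urea whose one nitrogen carries an allenyl group, with C3 bonded to that nitrogen, C5 as the central allene carbon and C8 as the terminal methylene carbon. The product is `C=C1C=[NH+][C-](N)O1`, labelled `N[C-:6]1[NH+]=[CH:3][C:5](=[CH2:8])[O:7]1`. As drawn, C5-O7 forms and closes a five-membered ring. C6-O7 drops to a single bond, and C3-C5 drops to a single bond as well, while the bond from C3 to the ring nitrogen rises to a double bond. In the product drawing the ring nitrogen bears a formal positive charge and C6 a formal negative one, and no hydrogen changes its place.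

From this the forecaster reasoned that the carbonyl oxygen should be a weak nucleophile, since it mistakenly thought the lone pairs to be spread over the two amino groups, whereas in a urea the nitrogens donate their own lone pairs into the carbonyl and make the oxygen more nucleophilic. It reasoned further that the central allene carbon would not be strongly electrophilic in the absence of an acid or a metal. The forecaster argued that the charges of the product could not cancel within this step, so the product should lie high above the reactant. The forecaster concluded that the barrier would consist of this energy difference and an added intrinsic cost. For a step of that kind the forecaster expected a saddle point that looks like the product, with the new carbon-oxygen contact already short.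

The geometry comes before the energies. At the computed saddle point the reacting atoms form a ring of five atoms, and the mode that carries the system across it has a single imaginary frequency of 506i cm-1. The optimised structure has C5-O7 at 1.65 Å at the transition state, to be set beside C5-O7 at 1.42 Å at the product end of the path. On this length, the blind forecast of 1.82 Å for C5-O7 at the transition state is 0.17 Å longer than the calculated value.

The next question is how the bonding is distributed at that geometry; here by bond order is meant the Wiberg bond order in the IAO basis, by charge the IAO charge, at B3LYP-D3(BJ)/def2-SVP. The analysis assigns a C5-O7 bond order of 0.64 at the transition state and a C6-O7 bond order of 1.29. Along the former allene it assigns a C3-C5 bond order of 1.47 and a C8-C5 bond order of 1.69. The charges of the two atoms that join can be read in pairs: the oxygen appears as O7 with a charge of -0.50 e at the reactant end of the path and as O7 with a charge of -0.36 e at the transition state, the carbon as C5 with a charge of -0.01 e at the reactant end of the path and as C5 with a charge of 0.17 e at the transition state. Expressed as progress, C5-O7 stands at 66% of its change in bond order, and the path runs in one stage. As to where the saddle point lies along the path, the blind forecast that the transition state would be late holds: the saddle point is late.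

There remain the energies, for which a convention is needed: energies are given in electronic energy at ωB97M-V/def2-TZVP//B3LYP-D3(BJ)/def2-SVP in the gas phase, unless something else is named, and a barrier is counted from the minimum at the reactant end of the path. Between the two ends the calculation finds a reaction energy of 32.2 kcal/mol in electronic energy between the minima at the two ends of the path at ωB97M-V/def2-TZVP//B3LYP-D3(BJ)/def2-SVP in the gas phase. For the dependence of the climb on the functional, two other treatments are available on the same geometries. One of them yields a barrier of 35.2 kcal/mol in electronic energy above the minimum at the reactant end of the path at B3LYP-D3(BJ)/def2-SVP in the gas phase. Another yields a barrier of 36.7 kcal/mol in electronic energy above the minimum at the reactant end of the path at M06-2X/def2-TZVP//B3LYP-D3(BJ)/def2-SVP in the gas phase. The reference treatment returns a barrier of 35.5 kcal/mol in electronic energy above the minimum at the reactant end of the path at ωB97M-V/def2-TZVP//B3LYP-D3(BJ)/def2-SVP in the gas phase. The blind forecast of 43.0 kcal/mol for the barrier in electronic energy above the minimum at the reactant end of the path at ωB97M-V/def2-TZVP//B3LYP-D3(BJ)/def2-SVP in the gas phase lies 7.5 kcal/mol over the calculated value.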